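`C=C[N:2]=[N+:5]=[N-:1].N#CC[C:4]1=[CH:9]CCCC1`

Notes to self on this pair. Both reactions use the same alkene partner, `N#CC[C:4]1=[CH:9]CCCC1`: a six-membered ring with a carbon-carbon double bond between C4 and C9 and a cyanomethyl group on C4. Both also use the same azide chain of three nitrogens, N2, N5 and N1, and the same two new bonds: N2-C9 forms and N1-C4 forms. Drawn for the vinyl member, the reaction is `C=C[N:2]=[N+:5]=[N-:1].N#CC[C:4]1=[CH:9]CCCC1>>C=C[N:2]1[N:5]=[N:1][C@:4]2(CC#N)CCCC[C@H:9]12`. The product has a new ring of five atoms, N2, N5, N1, C4 and C9, fused to the six-membered ring.

What differs is one group on N2: a vinyl group in `C=C[N:2]=[N+:5]=[N-:1]`, a methyl group in `C[N:2]=[N+:5]=[N-:1]`. N2 is an atom that gains a bond, placing the change right on a reacting atom.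

What does swapping this group do to the barrier? What happens at the transition state around N2-C9, the bond on the changed atom, and around N1-C4 at the other end of the chain? Where does the step end?

Unless something else is named, an energy here is an electronic energy at ωB97M-V/def2-TZVP on geometries from B3LYP-D3(BJ)/def2-SVP in the gas phase and a barrier is counted from the separated molecules. From the methyl member to the vinyl member the barrier in electronic energy above the separated molecules at ωB97M-V/def2-TZVP//B3LYP-D3(BJ)/def2-SVP in the gas phase goes up by 2.1 kcal/mol, from 19.9 kcal/mol to 22.0 kcal/mol.

Now the two transition states. Charges are IAO charges and bond orders are Wiberg bond orders in the IAO basis, at B3LYP-D3(BJ)/def2-SVP. The next bond to ask about is N2-C9, then N1-C4, along with the charges on the atoms they join. How far have the two forming bonds come, and how evenly? The two members are about the same in the mean share of their change in bond order that the two forming bonds have made, the charge on N2, the charge on C9, the charge on C4 and the synchronicity, all at the transition state. And where do the saddle points sit on the path? The transition state is early in both members.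

That leaves N1, the end nitrogen that bonds to C4. The methyl member shows a charge of -0.20 e on N1 at the transition state of the methyl member, and the vinyl member shows a charge of -0.18 e on N1 at the transition state of the vinyl member.

Now the far end of the path, the fused product in each case. The reaction energy in electronic energy between the separate, relaxed molecules of the two sides at ωB97M-V/def2-TZVP//B3LYP-D3(BJ)/def2-SVP in the gas phase for the methyl member, -32.8 kcal/mol, and that for the vinyl member, -33.3 kcal/mol, are about the same.

The same two saddle points also come with a second pair of barriers: the barrier in electronic energy above the separated molecules at B3LYP-D3(BJ)/def2-SVP in the gas phase for the vinyl member, 15.1 kcal/mol, is higher than that for the methyl member, 13.4 kcal/mol.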